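A forecaster of this step had the drawn structures and the list of changing bonds before it, and no computed number of any kind. The reaction as drawn is `CC(C)(C)O[C@@:3](Oc1ccccc1)([N@@H+:10]1[C@H](CO)[C@@H](O)[C@H](O)[C@H]1CS(=O)(=O)c1ccccc1)[O-:11].c1[nH:8][c:1](=[O:2])ccc1>>c1(ccccc1)O[C@:3](OC(C)(C)C)([N:10]1[C@@H]([C@@H](O)[C@@H]([C@H]1CS(c1ccccc1)(=O)=O)O)CO)[OH:11].[OH:2][c:1]1cccc[n:8]1`. As drawn, the step is a proton relay through 2-pyridone which converts a zwitterionic tetrahedral adduct into the neutral form. In the substrate, N10 carries H10 and a formal positive charge. C3 bears O11, which has a formal negative charge, and also a tert-butoxy group and a phenoxy group. N10 is a ring atom, and the ring bears two hydroxy groups, a hydroxymethyl group and a phenylsulfonylmethyl group. In the pyridone, N8 carries H8 and C1 carries O2. Two bonds form, O11-H8 and H10-O2, and two break, N10-H10 and N8-H8. On the product side, O11 carries the former H8, N10 is neutral, and O2 carries the former H10.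

The forecaster pictured the pyridone as a bifunctional shuttle. It reasoned that separated charges on adjacent groups should be very unfavourable in the gas phase. The forecaster expected O11 to be a very strong base and only slightly weakened by the two neighbouring oxygens. It reasoned that the three electronegative substituents on C3 should make the proton on N10 unusually acidic. The forecaster thought that the sulfonyl group should lower the basicity of N10 further. It concluded that both transfers should run downhill. The forecaster judged that the main cost to the barrier should be compressing the ring of weak contacts between the partners. At the saddle point, H8 was expected to be almost fully delivered to O11, with a nearly formed bond. H10 was expected to remain mostly on N10 there, with the H10-O2 distance long.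

The source of both geometries and energies is OrbMol v2 (a neural network potential). The scale is gas-phase electronic energy, from the reactant-side minimum; at the reactant end the molecules lie together as a single complex. For the height of this step, the calculation gives a 6.5 kcal/mol barrier. The blind guess of 3.5 kcal/mol for the barrier lay 3.0 kcal/mol too low. The balance between the two sides is a -0.4 kcal/mol reaction energy from one end of the path to the other, where the products stay together as one complex. The barrier is counted from a single conformer and arrangement of the partners, and a lower one may exist.

The geometry comes next, beginning with the two bonds that break, which show N10-H10 measuring 1.05 Å at the path's start and N8-H8 at 1.04 Å at the reactant end. N10-H10 at the saddle point, 1.15 Å, is shorter than N8-H8, 1.42 Å. The bond orders are Wiberg values, taken from GFN2-xTB. These two breaking bonds have an N10-H10 bond order of 0.61 in the transition state and an N8-H8 bond order of 0.29. The two forming bonds have an O11-H8 bond order of 0.57 and an H10-O2 bond order of 0.27. Beside these stand a C3-O11 bond order of 1.10 and an O2-C1 bond order of 1.35.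

That leaves the distances of the forming bonds. At the oxygen of the substrate, the optimised structures give O11-H8 of length 1.00 Å at the product end and O11-H8 at 1.10 Å in the transition structure. The guess of 1.03 Å for O11-H8 came out 0.07 Å too short. At the oxygen of the pyridone, they give H10-O2 at 0.99 Å at the path's end and H10-O2 at 1.39 Å at the transition state. The guess of 1.38 Å for H10-O2 proved 0.01 Å too short. The potential imitates ωB97M-V in def2-TZVPD. One shift fitted to DFT on similar steps lowered the energy of the saddle point by three tenths of a kcal/mol. Electronic energies include no zero-point energy, while a hydrogen moves in this step.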